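I begin with what the forecaster could see. It had the structures, the bonds that change, the level and the medium. It had no number of the calculation.

Here is the step: `Fc1ccccc1[CH2:8][C:6](=[O:3])[N-:4][Br:1]>>Fc1ccccc1[CH2:8][N:4]=[C:6]=[O:3].[Br-:1]`. The step drawn here, read from left to right, is a Hofmann rearrangement of an N-haloamide anion to an isocyanate and a halide ion.

I read the drawing. C6 is the carbonyl carbon, double-bonded to O3 and joined to C8 and N4. N4 carries the negative charge and holds Br1. C8 is a methylene carbon attached to a benzene ring, and that ring bears a fluorine next to the point of attachment. On the right, C8 sits on N4, and Br1 stands alone as the bromide ion. So C8-N4 forms, C8-C6 breaks and N4-Br1 breaks. C6-N4 rises to a double bond.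

Now I retell the forecast. The forecaster pictured C8 moving from C6 to N4 with its bonding pair. It reasoned that the ring should help the migrating carbon. It expected the fluorine to blunt that help slightly. The forecaster inferred its barrier from these effects. The forecaster reasoned that N4-Br1 should be strongly stretched, since a growing electron deficiency at N4 would drive the shift. It expected C8-C6 to be clearly stretched and still unbroken. The forecaster concluded that the transition state should sit near the middle of the path.

Now I turn to the calculation, and I take the saddle point itself. It has a single imaginary frequency of 464i cm-1.

I start with the old bond of the migrating carbon. The optimised structure has C8-C6 at 1.55 Å at the reactant end of the path, then C8-C6 at 1.79 Å at the transition state. The forecast of 1.95 Å for C8-C6 is 0.16 Å longer than the calculated value.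

Now the bond to bromine. The computed path runs from N4-Br1 at 1.96 Å at the reactant end of the path to N4-Br1 at 2.58 Å at the transition state. For the halogen, the forecast of 2.40 Å for N4-Br1 is 0.18 Å shorter than the calculated value.

One bond remains, the new one. The saddle point has C8-N4 at 2.13 Å, and the path ends with C8-N4 at 1.45 Å at the product end of the path.

Distances alone leave me short, so I want a scale. The charges are IAO charges and the bond orders are of Wiberg's kind, in the IAO basis, at B3LYP-D3(BJ)/ma-def2-SVP (with p functions on hydrogen). At the saddle point I find C8-N4 with a bond order of 0.25 at the transition state, C8-C6 with a bond order of 0.51 and N4-Br1 with a bond order of 0.31. The carbonyl carbon shows C6-N4 with a bond order of 1.77 and O3-C6 with a bond order of 1.62.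

I convert the three changing bonds to progress. C8-N4 has made 25% of its change in bond order. Next, C8-C6 has made 44% of its change in bond order. And N4-Br1 has made 66% of its change in bond order. On average the three forming and breaking bonds stand at 45% of their change in bond order. The calculation also assigns a synchronicity of 0.76 at the transition state. On the position of the saddle point along the path, the blind forecast that the transition state would be central holds: the transition state is central.

I fix the sequence now. Along the path C8-N4 lags behind N4-Br1. Along the path the bonds change in one stage.

I check the leaving atom. The calculation has Br1 with a charge of -0.11 e at the reactant end of the path, then Br1 with a charge of -0.71 e at the transition state.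

Now the energies. What follows is electronic energy with zero-point energy at ωB97M-V/def2-TZVP on geometries from B3LYP-D3(BJ)/ma-def2-SVP (with p functions on hydrogen) in a conductor-like polarizable continuum model of water wherever nothing else is named, with each barrier counted from the minimum at the reactant end of the path; the geometries were optimised in that medium too. I take the two ends of the path: the step carries a -38.0 kcal/mol reaction energy in electronic energy with zero-point energy between the minima at the two ends of the path at ωB97M-V/def2-TZVP//B3LYP-D3(BJ)/ma-def2-SVP (with p functions on hydrogen) in a conductor-like polarizable continuum model of water.

Then the medium. Going from the gas phase to a conductor-like polarizable continuum model of water at B3LYP-D3(BJ)/ma-def2-SVP (with p functions on hydrogen), both on the geometries optimised in a conductor-like polarizable continuum model of water, in electronic energy, lowers the barrier, counted from the reactant at its lowest located minimum, by 3.1 kcal/mol.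

The height itself I keep for the end. In the calculation, keeping the structures of the saddle point and of the minima on both sides as B3LYP-D3(BJ)/ma-def2-SVP (with p functions on hydrogen) gave them, the barrier in electronic energy with zero-point energy above the minimum at the reactant end of the path in a conductor-like polarizable continuum model of water is 14.0 kcal/mol at B3LYP-D3(BJ)/ma-def2-SVP (with p functions on hydrogen), 17.6 kcal/mol at M06-2X/def2-TZVP, 16.1 kcal/mol at PBE0-D3(BJ)/def2-TZVP, 17.8 kcal/mol at ωB97X-D/def2-TZVP and 18.2 kcal/mol at ωB97M-V/def2-TZVP. The blind forecast of 24.0 kcal/mol for the barrier in electronic energy with zero-point energy above the minimum at the reactant end of the path at ωB97M-V/def2-TZVP//B3LYP-D3(BJ)/ma-def2-SVP (with p functions on hydrogen) in a conductor-like polarizable continuum model of water lies 5.8 kcal/mol over the calculated value.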